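Start with the two partners as drawn. In `[CH:6]#[N+:9][CH2-:7]` three heavy atoms stand in a row. C6 carries one hydrogen and is joined to N9 by a triple bond. N9 bears a formal positive charge and is joined to C7, a methylene end with a formal negative charge. Both ends of this chain carry only hydrogens. In `C[C:1](C)=[CH:2]C1CCC1` the carbon-carbon double bond runs between C1 and C2. C1 carries two methyl groups, and C2 carries one hydrogen and a cyclobutyl group. That group is a four-membered ring of carbons.

Written out, the reaction is `[CH:6]#[N+:9][CH2-:7].C[C:1](C)=[CH:2]C1CCC1>>C[C:1]1(C)[CH2:7][N:9]=[CH:6][C@H:2]1C1CCC1`.

As drawn, from left to right, this step is a 1,3-dipolar cycloaddition of a nitrile ylide to an alkene.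

The drawing joins C6 to C2 and C7 to C1, so two bonds form. C2-C1 drops to a single bond, and C6-N9 drops from a triple to a double bond. The product holds a five-membered ring with a carbon-nitrogen double bond in it, the two methyl groups on one ring carbon and the cyclobutyl group on the neighbouring one.

Two conventions are needed for following the path. Unless something else is named, an energy here is an electronic energy at B3LYP-D3(BJ)/def2-SVP in the gas phase and a barrier is counted from the complex of the two partners. By bond order is meant the Wiberg bond order in the IAO basis, by charge the IAO charge.

The atom pairs to watch are C6 with C2 and C7 with C1. 4% into the stretch of the path in which the bonds change, the electronic energy at B3LYP-D3(BJ)/def2-SVP in the gas phase stands at 8.2 kcal/mol above the complex of the two partners; C6-C2 is 2.70 Å long (bond order 0.07), C7-C1 is 2.76 Å long (0.06).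

Where does the transition state lie on this path? 32% of the stretch of the path in which the bonds change lies before the transition state.

How far have the bond changes come at that saddle point? Judged by how far the bond changes have come at the transition state, 25% on average (under 40% early, over 60% late), the transition state is early; the per cent of the stretch says where it lies on the way, which is another measure.

And which of the two new bonds has come further there? At the transition state, C7-C1 and C6-C2 are about equally far along.

How high is the climb to the saddle point? The calculation puts it at a barrier of 13.0 kcal/mol in electronic energy above the complex of the two partners at B3LYP-D3(BJ)/def2-SVP in the gas phase. Beside it stands a barrier of 14.8 kcal/mol in electronic energy above the complex of the two partners at ωB97M-V/def2-TZVP//B3LYP-D3(BJ)/def2-SVP in the gas phase.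

Now return to C6-C2 and C7-C1, the two new bonds, on the far side of the saddle point. 73% into the stretch of the path in which the bonds change, the electronic energy at B3LYP-D3(BJ)/def2-SVP in the gas phase stands at 15.4 kcal/mol below the complex of the two partners; C6-C2 is 1.97 Å long (bond order 0.77), C7-C1 is 1.98 Å long (0.78). The path goes on beyond the point at 73% of that stretch: the energy there is still 46.9 kcal/mol above the minimum at the product end of the path. For the step as a whole, the calculation arrives at a -62.3 kcal/mol reaction energy in electronic energy between the minima at the two ends of the path at B3LYP-D3(BJ)/def2-SVP in the gas phase.

Do C7-C1 and C6-C2 change one after the other, or in a single movement? Along the path C7-C1 and C6-C2 change together. On the same geometries the more reliable ωB97M-V/def2-TZVP gives this step a reaction energy of -70.8 kcal/mol.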